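The bonds at stake in `CO[C@@H:8]1[C:7](=O)[CH:2]=[C:3]1c1ccc(C(F)(F)F)cc1>>CO/[CH:8]=[C:3](\c1ccc(C(F)(F)F)cc1)[CH:2]=[C:7]=O` are C7-C8, C7-C2, C3-C8 and C2-C3. One of them is lost outright: C7-C8 breaks. It is the ring bond between the carbonyl carbon C7 and C8, the carbon that carries the methoxy group and a hydrogen. No new connection between atoms is made and no atom leaves, so reactant and product are isomers.

The reactant is a cyclobutenone: a four-membered ring of C2, C3, C7 and C8, with its double bond between C2 and C3. C2 bears a hydrogen, and C3 bears the aryl ring, whose trifluoromethyl group stands para to C3. Once the ring is open, the carbons run as a chain from C8 through C3 and C2 to C7. C7-C2 rises to a double bond, and with the carbon-oxygen double bond kept at C7 this makes the ketene unit of the product. C3-C8 rises to a double bond, a new alkene with the methoxy group at one end and the aryl ring at the other. C2-C3 drops to a single bond and links the two unsaturated units. Two electron pairs do all of this: the sigma pair of C7-C8 and the pi pair of C2-C3 become the pi pairs of C7-C2 and C3-C8.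

The product is a vinylketene, drawn with the methoxy group and the aryl ring on the same side of the new alkene and the ketene arm on the other. C8 is a stereocentre in the reactant as drawn and is none in the product. The discussion below concerns the one saddle point that joins these two structures. How high is that pass?

Energies are electronic, at B3LYP-D3(BJ)/def2-SVP; the barrier is counted from the minimum at the reactant end of the path; each number in a solvent rests on single points at the gas-phase geometries and is set against the gas phase; 0.5 kcal/mol or less counts as about the same. For this ring opening, the calculation finds a barrier of 21.6 kcal/mol in the gas phase. For acetonitrile, the conductor-like model raises the barrier by 0.9 kcal/mol; SMD raises it by 1.2 kcal/mol. For toluene, the conductor-like model raises the barrier by 0.5 kcal/mol; SMD raises it by 0.9 kcal/mol: the first counts as about the same as in the gas phase. Acetonitrile and toluene leave the barrier about where the other does, 0.4 kcal/mol apart, both in the conductor-like model. By charge is meant the IAO charge. The labelled atoms are the ring carbons of the reactant as drawn, C2, C3, C7 and C8, and at them C7-C8 breaks, C7-C2 and C3-C8 each rise to a double bond, and C2-C3 drops to a single bond. The labelled atoms bear about as much charge, whatever its sign, at the transition state as at the reactant end of the path. In every 100 steps computed alike whose labelled atoms bear about as much charge, signs aside, at the transition state, acetonitrile in the conductor-like model lowers the barrier in 46, raises it in 18 and leaves it about the same in 36: this step belongs to the 18 with the higher barrier; in SMD acetonitrile raises this step's barrier.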